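First glance at the drawing, `C1(N2C(NC([C@H]2Cc2[cH:4][cH:8][c:1](OS(c3c4c(ccc3)cncc4)(=O)=O)cc2)=O)=O)CCN(CC1)C(c1ccccc1)=O.[CH3:2]>>n1cc2cccc(S(=O)(O[C:1]3[C@H:8]([CH3:2])[CH:4]=C(C[C@@H]4C(NC(=O)N4C4CCN(CC4)C(c4ccccc4)=O)=O)C=C3)=O)c2cc1`: a methyl radical and an aromatic ring, with C8 the ring carbon that gains the methyl group. The step is an addition of a small carbon radical to a carbon of a six-membered aromatic ring.

The structures show what has to change. C1 carries the sulfonate oxygen, and C8 stands between C1 and C4. One bond forms, C8-C2. In the product as drawn, C8-C1 and C4-C8 drop to single bonds, and C8 carries a hydrogen and the methyl group.

The forecaster reasoned that the radical should be small, reactive and slightly nucleophilic. It reasoned that the ring should begin paying for its aromatic stabilisation before the new bond gives much back. The sulfonate group should lower the ring's acceptor orbital a little, and that should help such a radical slightly. The oxygen on C1 might also ease the developing radical a little. The sulfonate group beside C8 should add a small cost. The remote parts of the substrate should matter little, apart from a slight attraction to the incoming radical. The barrier should therefore come out somewhat below that of plain benzene. The step should release energy clearly, and the forecaster expected an early transition state with a long forming bond.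

Now the energies. Barriers start from the separate molecules, as gas-phase electronic energy. The origin of energies and coordinates is the neural network potential OrbMol v2.

The energy balance of the step is a reaction energy of -18.1 kcal/mol between the isolated, relaxed molecules of both sides. The computation finds a barrier of 7.7 kcal/mol. The blind forecast of 7.5 kcal/mol for the barrier proved 0.2 kcal/mol too low. The path started from one starting conformer.

Now the geometry, ring first. Around C8 the substrate shows C8-C1 at 1.38 Å at the path's start and C4-C8 measuring 1.39 Å in the path's first minimum. Then come C8-C1 measuring 1.41 Å in the transition structure and C4-C8 measuring 1.41 Å in the transition state. Then the ring carries C8-C1 of length 1.49 Å at the product end of the path and C4-C8 measuring 1.50 Å at the end of the path.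

That leaves the new bond between the ring and the methyl carbon. The computed structures have C8-C2 at 1.54 Å at the product end, and C8-C2 measuring 2.18 Å in the transition structure. The forecast of 2.31 Å for C8-C2 lay 0.13 Å too long. The potential imitates ωB97M-V with def2-TZVPD. To agree with DFT on steps of this kind, the energy of the separated reactants was raised by four tenths of a kcal/mol.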